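The ring in which the bonds change has six atoms at the saddle point, and the reaction as drawn names them: `CO[C@@H:3]([CH:4]=[CH2:6])[O:7][C:8]#[N:1]>>CO/[CH:3]=[CH:4]\[CH2:6][N:1]=[C:8]=[O:7]`. Taken in turn, the reacting atoms are N1, C8, O7, C3, C4 and C6, and the new link from C6 to N1 closes the circuit.

What is joined to what at the start? C3 carries a hydrogen, the methoxy group, O7 and the vinyl group, whose two carbons are C4 and C6. O7 links C3 to C8, the carbon of the cyano group, and C8 is triply bonded to N1. The six atoms thus form an open chain in the reactant, with N1 at one end and the methylene carbon C6 at the other.

Which bonds must change? One bond forms and one breaks: N1-C6 forms and O7-C3 breaks. The four remaining bonds of the chain stay in place and change their drawn order. C8-O7 rises to a double bond, and N1-C8 drops from a triple to a double bond. C3-C4 rises to a double bond, and C4-C6 drops to a single bond.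

What stands at the far end of the step? C8 keeps both its neighbours, O7 and N1, and now forms the centre of an isocyanate group. The three-carbon unit of C3, C4 and C6 has passed from O7 to N1, and it is attached through its other end. The methoxy group stays on C3. In the reactant C3 is a stereocentre, drawn with a defined configuration; in the product it is a doubly bonded carbon, and the methoxy group and C6 are drawn on the same side of the new double bond.

How high is the saddle point between these two structures? Each number in a solvent rests on single points at the gas-phase geometries, in electronic energy at B3LYP-D3(BJ)/def2-SVP, and is set against the gas phase; the barrier is counted from the minimum at the reactant end of the path; up to 0.5 kcal/mol counts as about the same. The calculation finds a barrier of 8.9 kcal/mol in the gas phase. With the conductor-like model, acetonitrile lowers the barrier by 3.9 kcal/mol; toluene lowers it by 2.0 kcal/mol. With SMD, acetonitrile lowers the barrier by 4.6 kcal/mol; toluene lowers it by 2.4 kcal/mol. Between the conductor-like model and SMD the barrier differs most for acetonitrile: by 0.7 kcal/mol, SMD's being the lower.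

Charges are IAO charges. The labelled atoms are, as drawn, the six atoms of the chain, N1, C8, O7, C3, C4 and C6, and the bonds that change at them are N1-C6, O7-C3, C8-O7, N1-C8, C3-C4 and C4-C6. At the transition state the labelled atoms bear 0.18 e more charge, signs aside, than at the reactant end of the path. Of every 100 steps computed alike whose labelled atoms bear over 0.10 e more charge, signs aside, at the transition state, acetonitrile in the conductor-like model lowers the barrier in 64, leaves it about the same in 20 and raises it in 16: this step is one of the 64 with the lower barrier; in SMD acetonitrile lowers this step's barrier.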